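Two bonds have to be made in `[CH2:3]=[N+:6]=[N-:7].CC(C)[C:1]#[C:4]C>>CC(C)[C:1]1=[C:4](C)[CH2:3][N:6]=[N:7]1`: C3-C4 and N7-C1. Neither stands on the left of the arrow, and both stand on the right. The diazo compound brings the chain C3, N6, N7, with C3 as its methylene carbon, N6 carrying the positive formal charge and N7 the negative one. The alkyne brings C1 and C4: C1 bears the isopropyl group and C4 the methyl group, on both sides of the arrow. C3-N6 drops to a single bond. C4-C1 is drawn triple on the left and double on the right. N6-N7 is drawn double on both sides. In the drawn ring, the five atoms C1, C4, C3, N6 and N7 are closed up, with N7 joined to C1 and C3 joined to C4. This ring holds one carbon-carbon double bond, C4-C1, and one nitrogen-nitrogen double bond, N6-N7, and C3 is its only methylene carbon.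

As drawn, from left to right, this step is a 1,3-dipolar cycloaddition of a diazo compound to an alkyne.

Three questions are open: where the transition state lies, how high it stands, and how far the forming bonds have come there. For the numbers that come, what follows is electronic energy at B3LYP-D3(BJ)/def2-SVP in the gas phase, with each barrier counted from the complex of the two partners, wherever nothing else is named. For the bonds, the charges are IAO charges and the bond orders are of Wiberg's kind, in the IAO basis.

The path can now be followed from the reactant end, label by label. The atoms to watch are C3 with C4, and N7 with C1: once 3% of the stretch of the path in which the bonds change lies behind, the electronic energy at B3LYP-D3(BJ)/def2-SVP in the gas phase has come to 14.2 kcal/mol above the complex of the two partners; C3-C4 measures 2.61 Å (bond order 0.07), N7-C1 measures 2.59 Å (0.06).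

Where does the transition state lie? The transition state is reached at 30% of the stretch of the path in which the bonds change.

How high does the path stand at that point? The calculation gives a 21.0 kcal/mol barrier in electronic energy above the complex of the two partners at B3LYP-D3(BJ)/def2-SVP in the gas phase. Beside it stands a 23.0 kcal/mol barrier in electronic energy above the complex of the two partners at ωB97M-V/def2-TZVP//B3LYP-D3(BJ)/def2-SVP in the gas phase.

How far have the two forming bonds come there? At the transition state the two forming bonds stand, on average, at 26% of their change in bond order; under 40% counts as early and over 60% as late, so it is early; the per cent of the stretch measures something else, the place on the way. The path runs in one stage.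

On the other side of the transition state, C3 with C4 and N7 with C1 are the atoms to look at again: once 73% of the stretch of the path in which the bonds change lies behind, the electronic energy at B3LYP-D3(BJ)/def2-SVP in the gas phase has come to 12.3 kcal/mol below the complex of the two partners; C3-C4 measures 1.67 Å (bond order 0.90), N7-C1 measures 1.92 Å (0.74).

At 73% of that stretch the path is not yet at its end: the energy there lies 34.8 kcal/mol above the minimum at the product end of the path. The whole step carries a -47.1 kcal/mol reaction energy in electronic energy between the minima at the two ends of the path at B3LYP-D3(BJ)/def2-SVP in the gas phase.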